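`[H]/N=[CH:6]/OC[C:8](=O)[NH2:7]`

A: Begin with the ring in which the bonds change. At the saddle point the reacting atoms C6, H6, N7 and C8 form a ring of four atoms. The whole step is `[H]/N=[CH:6]/OC[C:8](=O)[NH2:7]>>[H]/N=[C:6]1/OC[C:8]1=O.[NH3:7]`.

B: Read it to me from the reactant. Where do these atoms sit in `[H]/N=[CH:6]/OC[C:8](=O)[NH2:7]`?

A: C6 is the imine carbon. It carries H6 and the ether oxygen. From that oxygen a methylene group leads on to C8, the amide carbonyl carbon, and C8 holds the amino nitrogen N7.

B: Which bonds change, then?

A: C6-H6 breaks and N7-C8 breaks. N7-H6 forms, and N7 leaves with H6 as ammonia, `N`. C8-C6 forms, so a ring closes in the other product, `[H]/N=C1/OCC1=O`.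

B: And the size of that ring as drawn?

A: Four members: two carbons joined by the new bond, the ether oxygen and the methylene carbon. The carbonyl oxygen and the imine nitrogen stay outside it.

B: Two bonds break and two bonds form in the same step. How high is the saddle point above the reactant? And how much does the answer depend on the level that is asked?

A: The convention comes before any number: barriers are counted from the minimum at the reactant end of the path; unless something else is named they are given in electronic energy, in the gas phase, at B3LYP-D3(BJ)/def2-SVP. The saddle point and the minima on both sides of it were optimised at that level alone. Every other level is a single point on those structures.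

B: Go through them by name, then, one after another.

A: For this hydrogen shift with ring closure, the barrier in electronic energy above the minimum at the reactant end of the path in the gas phase, always with the saddle point and the minima on both sides as optimised at B3LYP-D3(BJ)/def2-SVP, comes to 79.2 kcal/mol at B3LYP-D3(BJ)/def2-SVP, 80.2 kcal/mol at B3LYP/def2-SVP, 81.3 kcal/mol at M06-2X/def2-TZVP and 79.1 kcal/mol at ωB97M-V/def2-TZVP.

B: What about the energy of the step from end to end?

A: At the geometry's own level the calculation finds a reaction energy in electronic energy between the minima at the two ends of the path at B3LYP-D3(BJ)/def2-SVP in the gas phase that comes to 32.7 kcal/mol. The same method with its dispersion term left out yields a reaction energy in electronic energy between the minima at the two ends of the path at B3LYP/def2-SVP//B3LYP-D3(BJ)/def2-SVP in the gas phase that comes to 32.8 kcal/mol. Next comes a reaction energy in electronic energy between the minima at the two ends of the path at M06-2X/def2-TZVP//B3LYP-D3(BJ)/def2-SVP in the gas phase that comes to 31.5 kcal/mol. The remaining level has a reaction energy in electronic energy between the minima at the two ends of the path at ωB97M-V/def2-TZVP//B3LYP-D3(BJ)/def2-SVP in the gas phase that comes to 29.0 kcal/mol.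

B: Back to the barrier. How does each single point stand against the level of the geometry? Keep the same order of levels.

A: To start, in electronic energy in the gas phase, the change from B3LYP-D3(BJ)/def2-SVP to B3LYP/def2-SVP//B3LYP-D3(BJ)/def2-SVP moves the barrier, counted from the minimum at the reactant end of the path, by 1.0 kcal/mol, which counts as about the same.

B: And the next one?

A: There, in electronic energy in the gas phase, the change from B3LYP-D3(BJ)/def2-SVP to M06-2X/def2-TZVP//B3LYP-D3(BJ)/def2-SVP raises the barrier, counted from the minimum at the reactant end of the path, by 2.0 kcal/mol.

B: That leaves one level.

A: For it, in electronic energy in the gas phase, the change from B3LYP-D3(BJ)/def2-SVP to ωB97M-V/def2-TZVP//B3LYP-D3(BJ)/def2-SVP moves the barrier, counted from the minimum at the reactant end of the path, by 0.1 kcal/mol, which counts as about the same.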